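Fluoro member: `O=[C:6]=[CH:4]F.CCC[CH:8]=[O:2]>>CCC[C@H:8]1[C@H:4](F)[C:6](=O)[O:2]1`. Bromo member: `O=[C:6]=[CH:4]Br.CCC[CH:8]=[O:2]>>CCC[C@@H:8]1[C@@H:4](Br)[C:6](=O)[O:2]1`. The pair shown is made of two reactions of a single class: from left to right as drawn, a [2+2] cycloaddition of a ketene with a carbonyl compound to a beta-lactone each time.

One atom separates the two drawings: fluorine in the fluoro member, bromine in the bromo member. The left-hand side of each reaction holds two molecules. One is a ketene, fluoroketene in the fluoro member and bromoketene in the bromo member, in which C4 is double-bonded to C6. The other is butanal, whose aldehyde carbon C8 is double-bonded to O2. The right-hand side holds one molecule, the beta-lactone, whose four-membered ring is made up of C4, C6, O2 and C8. Two bonds form in both members: C4-C8 and C6-O2. C4-C6 drops to a single bond, and C8-O2 drops to a single bond. The halogen sits on C4, an atom whose bonds change: on the left-hand side this is the terminal carbon of the ketene, and on the right-hand side it is the ring carbon that joins C6 and C8.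

The reaction energies compared are electronic ones, for the gas phase; a difference of 1.0 kcal/mol or less is too close to call; above that, the lower reaction energy is the more negative or less positive one; structures are not part of the comparison: reactants and products are those optimised at B3LYP-D3(BJ)/def2-SVP for both levels; right-hand side less left-hand side, taken between the separate, relaxed molecules of the two sides: that is either member's reaction energy. The fluoro member has a reaction energy of -43.8 kcal/mol at B3LYP-D3(BJ)/def2-SVP, the bromo member one of -35.8 kcal/mol: a difference of 8.0 kcal/mol, and the fluoro member lies lower. At ωB97M-V/def2-TZVP the reaction energy of the fluoro member is -45.2 kcal/mol and that of the bromo member -36.8 kcal/mol: the fluoro member is lower in reaction energy by 8.4 kcal/mol. The difference, the bromo member's reaction energy less the fluoro member's, is itself a reaction energy: that of a formal exchange, the bromo member's reaction run forwards and the fluoro member's run backwards. The fluoro member's reaction energy shifts by -1.4 kcal/mol between B3LYP-D3(BJ)/def2-SVP and ωB97M-V/def2-TZVP; the bromo member's shifts by -1.0 kcal/mol; the difference between the two changes by 0.4 kcal/mol, from +8.0 kcal/mol to +8.4 kcal/mol. The count for this class covers 461 pairs built from 357 reactions: 0.4 kcal/mol is the median size of a difference's change, 0.8 kcal/mol that of a reaction energy's shift; in eight pairs out of ten the change is 0.9 kcal/mol or less; 393 pairs can be ranked at B3LYP-D3(BJ)/def2-SVP, and at ωB97M-V/def2-TZVP the ranking is unchanged in 382, reversed in none and lost, as too close, in 11; that count includes this pair. Looking ahead to the next pair of this class, take the difference at ωB97M-V/def2-TZVP to be its value at B3LYP-D3(BJ)/def2-SVP: within 0.9 kcal/mol of that value eight times out of ten; the ranking is kept in 382 of 393 ranked pairs; the 0.4 kcal/mol of a difference compares with 0.8 kcal/mol for a reaction energy on its own: at least double; the 0.9 kcal/mol reflects how the differences scatter, not how accurate either level is. Held against that rule, this pair's difference changes by 0.4 kcal/mol, within the rule's 0.9 kcal/mol; the fluoro member stays the lower member, at B3LYP-D3(BJ)/def2-SVP and at ωB97M-V/def2-TZVP.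

How often such an estimate holds was counted on some computed cases of the class; for further cases it may hold less often.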